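Question: for the transfer of an oxygen atom from `C[C:2](=[O:9])[O:3][OH:1]` to `[CH2:10]=[C:5](C)Br`, how high is the barrier, and how does the number depend on the level at which the energy is evaluated?

Answer. Start with the bonds. C10-O1 forms and C5-O1 forms, so the terminal oxygen of the peracid ends up bonded to both alkene carbons. O1-O3 breaks, which frees O1 from the rest of the peracid. O1-H1 breaks and H1-O9 forms, so the hydrogen passes to the oxygen that was drawn as the carbonyl oxygen. C10-C5 drops to a single bond. C2-O9 drops to a single bond, while O3-C2 rises to a double bond; the two oxygens on C2 exchange their roles. In labelled form the step is `C[C:5](Br)=[CH2:10].C[C:2](=[O:9])[O:3][OH:1]>>C[C@:5]1(Br)[CH2:10][O:1]1.C[C:2]([OH:9])=[O:3]`. The products are the ring `C[C@:5]1(Br)[CH2:10][O:1]1`, made of C5, C10 and O1 with the bromine and the methyl group still on C5, and the acid `CC(=O)O`.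

The saddle point and the minima on both sides were optimised once, at a single level, and every other level is a single point on those geometries. As the convention for all that comes next, the level is B3LYP-D3(BJ)/def2-SVP in the gas phase and the energies are given in electronic energy, unless something else is named; a barrier is counted from the separated molecules.

What does the climb cost at the geometry's own level? The answer is a 15.0 kcal/mol barrier in electronic energy above the separated molecules at B3LYP-D3(BJ)/def2-SVP in the gas phase. What do the remaining levels make of the same structures? Keeping the dispersion-corrected method and changing the basis set, the calculation finds a 14.0 kcal/mol barrier in electronic energy above the separated molecules at B3LYP-D3(BJ)/6-31G(d)//B3LYP-D3(BJ)/def2-SVP in the gas phase. In that basis set with the correction left out comes a 17.8 kcal/mol barrier in electronic energy above the separated molecules at B3LYP/6-31G(d)//B3LYP-D3(BJ)/def2-SVP in the gas phase. The range-separated method in the original basis set yields a 25.8 kcal/mol barrier in electronic energy above the separated molecules at ωB97X-D/def2-SVP//B3LYP-D3(BJ)/def2-SVP in the gas phase.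

How is the energy of the whole step described? At the geometry's own level the computed value is a -48.3 kcal/mol reaction energy in electronic energy between the separate, relaxed molecules of the two sides at B3LYP-D3(BJ)/def2-SVP in the gas phase. The second level returns a -47.0 kcal/mol reaction energy in electronic energy between the separate, relaxed molecules of the two sides at B3LYP-D3(BJ)/6-31G(d)//B3LYP-D3(BJ)/def2-SVP in the gas phase, and the third has a -47.1 kcal/mol reaction energy in electronic energy between the separate, relaxed molecules of the two sides at B3LYP/6-31G(d)//B3LYP-D3(BJ)/def2-SVP in the gas phase. The fourth level comes to a -53.5 kcal/mol reaction energy in electronic energy between the separate, relaxed molecules of the two sides at ωB97X-D/def2-SVP//B3LYP-D3(BJ)/def2-SVP in the gas phase.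

How large are the shifts of the barrier against the geometry's own level? For the uncorrected method, going from B3LYP-D3(BJ)/def2-SVP to B3LYP/6-31G(d)//B3LYP-D3(BJ)/def2-SVP, in electronic energy in the gas phase, raises the barrier, counted from the separated molecules, by 2.7 kcal/mol. For the range-separated method, going from B3LYP-D3(BJ)/def2-SVP to ωB97X-D/def2-SVP//B3LYP-D3(BJ)/def2-SVP, in electronic energy in the gas phase, raises the barrier, counted from the separated molecules, by 10.7 kcal/mol.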